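We have two bonds to make in `Fc1cccc([N:5]=[N+:6]=[N-:4])c1.C=CC(=O)[CH:9]=[CH2:2]>>C=CC(=O)[C@@H:9]1[N:5](c2cccc(F)c2)[N:6]=[N:4][CH2:2]1`: N5-C9 and N4-C2. Nothing is broken outright. C9-C2 drops to a single bond, and N5-N6 drops to a single bond. N5 carries the fluorinated benzene ring, C9 carries the carbonyl group, and C2 is the methylene end of the vinyl group that reacts. The second vinyl group on the carbonyl stays as drawn, and the product `C=CC(=O)[C@H:9]1[CH2:2][N:4]=[N:6][N:5]1c1cccc(F)c1` has a ring of five atoms: N5, N6, N4, C2 and C9. The step drawn here, read from left to right, is a 1,3-dipolar cycloaddition of an azide to an alkene.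

The saddle point and the minima on both sides were optimised at B3LYP-D3(BJ)/def2-SVP, the level of the geometry. Every other level on our board is a single point on those geometries. Three questions are open. How high is the barrier at each level? What is the reaction energy at each level? And how far does each barrier stand from the value at the geometry's own level?

We begin with our convention: unless something else is named, an energy here is an electronic energy at B3LYP-D3(BJ)/def2-SVP in the gas phase and a barrier is counted from the separated molecules. Our starting entry on the board is a 9.7 kcal/mol barrier at B3LYP-D3(BJ)/def2-SVP in the gas phase, in electronic energy, above the separated molecules.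

Next we change the basis set. One single point gives a 7.6 kcal/mol barrier at B3LYP-D3(BJ)/6-31G(d)//B3LYP-D3(BJ)/def2-SVP in the gas phase, in electronic energy, above the separated molecules. The other basis set on our list gives a 13.4 kcal/mol barrier at B3LYP-D3(BJ)/def2-TZVP//B3LYP-D3(BJ)/def2-SVP in the gas phase, in electronic energy, above the separated molecules. Then we turn from one functional name to another. The calculation now has an 18.3 kcal/mol barrier at M06-2X/def2-TZVP//B3LYP-D3(BJ)/def2-SVP in the gas phase, in electronic energy, above the separated molecules. Beside it we write a 15.9 kcal/mol barrier at ωB97M-V/def2-TZVP//B3LYP-D3(BJ)/def2-SVP in the gas phase, in electronic energy, above the separated molecules. The final barrier entry is a 17.9 kcal/mol barrier at ωB97X-D/def2-TZVP//B3LYP-D3(BJ)/def2-SVP in the gas phase, in electronic energy, above the separated molecules.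

Now the reaction energies, in the same order. We open this column with a -27.7 kcal/mol reaction energy at B3LYP-D3(BJ)/def2-SVP in the gas phase, in electronic energy, between the separate, relaxed molecules of the two sides. Under it stands a -29.6 kcal/mol reaction energy at B3LYP-D3(BJ)/6-31G(d)//B3LYP-D3(BJ)/def2-SVP in the gas phase, in electronic energy, between the separate, relaxed molecules of the two sides. The next line carries a -21.6 kcal/mol reaction energy at B3LYP-D3(BJ)/def2-TZVP//B3LYP-D3(BJ)/def2-SVP in the gas phase, in electronic energy, between the separate, relaxed molecules of the two sides. Moving to the other names, we write a -27.8 kcal/mol reaction energy at M06-2X/def2-TZVP//B3LYP-D3(BJ)/def2-SVP in the gas phase, in electronic energy, between the separate, relaxed molecules of the two sides. Then comes a -30.8 kcal/mol reaction energy at ωB97M-V/def2-TZVP//B3LYP-D3(BJ)/def2-SVP in the gas phase, in electronic energy, between the separate, relaxed molecules of the two sides. The column closes with a -28.6 kcal/mol reaction energy at ωB97X-D/def2-TZVP//B3LYP-D3(BJ)/def2-SVP in the gas phase, in electronic energy, between the separate, relaxed molecules of the two sides.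

We return to the barriers and set each level against the geometry's own level, starting with the basis sets. In electronic energy in the gas phase, the change from B3LYP-D3(BJ)/def2-SVP to B3LYP-D3(BJ)/6-31G(d)//B3LYP-D3(BJ)/def2-SVP lowers the barrier, counted from the separated molecules, by 2.1 kcal/mol. For the next entry, in electronic energy in the gas phase, the change from B3LYP-D3(BJ)/def2-SVP to B3LYP-D3(BJ)/def2-TZVP//B3LYP-D3(BJ)/def2-SVP raises the barrier, counted from the separated molecules, by 3.7 kcal/mol. We take the other functional names in their turn. Here, in electronic energy in the gas phase, the change from B3LYP-D3(BJ)/def2-SVP to M06-2X/def2-TZVP//B3LYP-D3(BJ)/def2-SVP raises the barrier, counted from the separated molecules, by 8.6 kcal/mol. On the following line, in electronic energy in the gas phase, the change from B3LYP-D3(BJ)/def2-SVP to ωB97M-V/def2-TZVP//B3LYP-D3(BJ)/def2-SVP raises the barrier, counted from the separated molecules, by 6.2 kcal/mol. Finally, in electronic energy in the gas phase, the change from B3LYP-D3(BJ)/def2-SVP to ωB97X-D/def2-TZVP//B3LYP-D3(BJ)/def2-SVP raises the barrier, counted from the separated molecules, by 8.2 kcal/mol.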